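At the reactant end of the path, the two partners of `[CH:3]#[N+:4][CH2-:8].CC(C)[C:9]1=[CH:1]CCC1>>CC(C)[C@@:9]12CCC[C@@H:1]1[CH:3]=[N:4][CH2:8]2` are separate molecules, and every atom holds the bonds it has as drawn. One partner, `[CH:3]#[N+:4][CH2-:8]`, is a chain of three heavy atoms. C3 carries one hydrogen and a triple bond to N4, N4 bears the formal positive charge, and C8 is a methylene end with the formal negative charge. The other partner, `CC(C)[C:9]1=[CH:1]CCC1`, holds a ring of five carbon atoms. Its double bond joins C9 to C1. C9 also carries the isopropyl group, and C1 carries one hydrogen. The three methylene groups of the ring take no part in the bonds that change.

As drawn, from left to right, this step is a 1,3-dipolar cycloaddition of a nitrile ylide to an alkene.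

Reading across the arrow, two bonds form: C3-C1 is a new bond, and so is C8-C9. C1-C9 drops to a single bond, and C3-N4 drops from a triple to a double bond. The drawn product, `CC(C)[C@@:9]12CCC[C@@H:1]1[CH:3]=[N:4][CH2:8]2`, holds two five-membered rings that share one bond. One ring is the old carbon ring, and the other contains the nitrogen. In this product C9 has four carbon neighbours, C3 still carries its hydrogen, and C9 and C1 are both stereocentres.

The path itself comes next, and with it the calculation: the level is B3LYP-D3(BJ)/def2-SVP in the gas phase, the energies are given in electronic energy and a barrier is counted from the complex of the two partners, unless something else is named. Charges are IAO charges and bond orders are Wiberg bond orders in the IAO basis. The pairs to watch are C3 with C1 and C8 with C9. 25% into the stretch of the path in which the bonds change, the electronic energy at B3LYP-D3(BJ)/def2-SVP in the gas phase stands at 11.9 kcal/mol above the complex of the two partners; C3-C1 is 2.46 Å long (bond order 0.19), C8-C9 is 2.58 Å long (0.17).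

Where does the transition state lie? The transition state lies at 31% of the stretch of the path in which the bonds change.

How far have the bond changes come at that point? Judged by how far the bond changes have come at the transition state, 24% on average (under 40% early, over 60% late), the transition state is early; the per cent of the stretch says where it lies on the way, which is another measure.

How high is the barrier to this saddle point? The calculation finds a barrier of 12.3 kcal/mol at B3LYP-D3(BJ)/def2-SVP in the gas phase, in electronic energy, above the complex of the two partners, and beside that stands a barrier of 14.1 kcal/mol at ωB97M-V/def2-TZVP//B3LYP-D3(BJ)/def2-SVP in the gas phase, in electronic energy, above the complex of the two partners.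

The path has a single stage. Beyond the saddle point, attention returns to the new bonds C3-C1 and C8-C9. 99% into the stretch of the path in which the bonds change, the electronic energy at B3LYP-D3(BJ)/def2-SVP in the gas phase stands at 50.8 kcal/mol below the complex of the two partners; C3-C1 is 1.61 Å long (bond order 0.96), C8-C9 is 1.78 Å long (0.90).

The point at 99% of that stretch is not the path's end: its energy stands 13.4 kcal/mol above the minimum at the product end of the path. Over the step as a whole, the calculation arrives at a reaction energy of -64.2 kcal/mol at B3LYP-D3(BJ)/def2-SVP in the gas phase, in electronic energy, between the minima at the two ends of the path. With the geometries unchanged, a better level, ωB97M-V/def2-TZVP, gives this step a reaction energy of -72.2 kcal/mol.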